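`C/[N+:6]([CH2-:1])=[CH:3]/C#N.C/[CH:9]=[CH:8]/[N+](=O)[O-]`

A cyano group sits on C3 and a nitro group on C8 in the reaction as drawn, `C/[N+:6]([CH2-:1])=[CH:3]/C#N.C/[CH:9]=[CH:8]/[N+](=O)[O-]>>C[N:6]1[CH2:1][C@H:8]([N+](=O)[O-])[C@@H:9](C)[C@H:3]1C#N`. The step drawn here, read from left to right, is a 1,3-dipolar cycloaddition of an azomethine ylide to an alkene. The ylide `[CH2-:1]/[N+:6](C)=[CH:3]\C#N` has three atoms in its reacting chain: C1, a methylene end with a formal negative charge; N6, with a formal positive charge and a methyl group; and C3, joined to N6 by a drawn double bond. Across that double bond, the cyano group on C3 is drawn trans to the methyl group on N6. The alkene `C/[CH:9]=[CH:8]/[N+](=O)[O-]` is a nitropropene: C8 and C9 share the double bond, and the methyl group on C9 is drawn trans to the nitro group on C8. The product `C[C@H:9]1[C@@H:3](C#N)[N:6](C)[CH2:1][C@@H:8]1[N+](=O)[O-]` is one molecule, a pyrrolidine with a five-membered ring. Two bonds are new on the product side. C3-C9 forms, joining the carbon with the cyano group to the carbon with the methyl group. C1-C8 forms, joining the methylene end to the carbon with the nitro group. C9-C8 drops to a single bond, and the double bond drawn between N6 and C3 is a single bond on the product side. No bond between two atoms is gone from the drawing, and nothing is split off. The formal charges on C1 and N6 are absent from the product, in which C3, C8 and C9 are drawn as stereocentres. Both reaction energies are differences between the separate, relaxed molecules of the two sides, product side less reactant side; the class is one in which two molecules become one; geometries, harmonic frequencies and energies are all computed at B3LYP-D3(BJ)/def2-SVP in the gas phase; each species counts as an ideal gas at 1 atm, 298.15 K. The correction of this step is +19.3 kcal/mol: its reaction energy is -57.3 kcal/mol in electronic energy and -38.0 kcal/mol in free energy. By itself the entropy term is +15.4 kcal/mol: of two molecules' translation and rotation only one molecule's is left in the product; the remaining +3.9 kcal/mol of the correction comes from zero-point energy and thermal enthalpy. Leaving the class aside and counting all 22,021 computed steps in which two molecules become one, none larger than 28 non-hydrogen atoms, the middle one of the corrections is +18.1 kcal/mol; four in five stay between +16.1 kcal/mol and +19.7 kcal/mol; where no class is known, add 18.1 kcal/mol to the electronic reaction energy and keep a margin of 2.0 kcal/mol. That count is mostly of cycloadditions, though, and a whole class of any kind can lie outside its margin, often at about 15 kcal/mol. Set apart as this class, 449 counted steps show a median correction of +18.7 kcal/mol, with +17.6 kcal/mol to +19.7 kcal/mol for four in five; this step lies inside that range. To estimate the reaction energy in free energy of a further step of this class, add 18.7 kcal/mol to its electronic reaction energy and allow 1.1 kcal/mol (how far that range reaches from its median); a margin here is on the correction alone, not on the reaction energy's own accuracy. On this step, by the count of molecules alone, -57.3 kcal/mol plus 18.1 kcal/mol gives -39.2 kcal/mol, 1.2 kcal/mol from the computed -38.0 kcal/mol: inside the count's margin of 2.0 kcal/mol. With the class known, -57.3 kcal/mol plus 18.7 kcal/mol comes to -38.6 kcal/mol, which leaves 0.6 kcal/mol to the computed -38.0 kcal/mol, inside the class's margin of 1.1 kcal/mol; of the two the class's rule lands nearer.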